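How far apart do the two computed barriers of this step lie, and what do I allow for on a next step of its kind?

Start with the groups on the reacting atoms: in `CC[S@H+:6][Si-:2](C1CC1)C1CC1>>CC[S:6][SiH:2](C1CC1)C1CC1` an ethyl group sits on S6 and two cyclopropyl groups sit on Si2. The step drawn here, read from left to right, is a shift of a hydrogen from sulfur to silicon in the Lewis adduct of a silylene with a single thiol molecule, the second half of the insertion into the S-H bond, computed in the gas phase.

Take the reactant atom by atom. S6 is bonded to three partners, namely the methylene carbon of the ethyl group, Si2 and H6, and it bears a formal positive charge. Si2 is bonded to S6 and to one carbon of each cyclopropyl group, it bears a formal negative charge, and it carries no hydrogen. Each of the cyclopropyl rings has three carbon atoms. The two formal charges stand on neighbouring atoms, and the molecule as a whole is neutral. At H6 the S6-H6 bond breaks and the Si2-H6 bond forms. In the product, `CC[S:6][SiH:2](C1CC1)C1CC1`, the new Si2-H6 bond gives silicon a hydrogen, S6 bears none, and neither atom carries a formal charge.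

The geometries come from B3LYP-D3(BJ)/def2-SVP; the barriers, electronic energies in the gas phase, count from the reactant at its lowest located minimum. At B3LYP/def2-SVP this step's barrier is 10.8 kcal/mol, at B3LYP-D3(BJ)/def2-SVP 12.6 kcal/mol: a move by +1.8 kcal/mol. Of its class 141 steps are computed alike: for them that move has a median of +0.7 kcal/mol, and eight of ten lie between -0.7 kcal/mol and +2.0 kcal/mol: this step lies inside that span. The steps scatter around the class's median move, +0.7 kcal/mol, by more than its size, so mind the allowance first; what carries over to a next step computed alike is the barrier at B3LYP/def2-SVP plus the class's median, with an allowance of 1.4 kcal/mol, as an estimate of the barrier at B3LYP-D3(BJ)/def2-SVP: among the steps counted the allowance covered eight of ten or more. Taken as it is, this step's barrier at B3LYP/def2-SVP misses the one at B3LYP-D3(BJ)/def2-SVP by 1.8 kcal/mol; with the median added it reads 11.5 kcal/mol and misses by 1.1 kcal/mol: within the allowance. This step is itself among the 141 steps counted.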